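`CS/[CH:8]=[CH:9]/[CH:1]=[CH2:2].c1cncc(C[CH:7]=[O:4])c1`

Six atoms make up the ring of reacting atoms at the saddle point of this step: C2, C1, C9, C8, O4 and C7. The reaction as drawn is `CS/[CH:8]=[CH:9]/[CH:1]=[CH2:2].c1cncc(C[CH:7]=[O:4])c1>>CS[C@H:8]1[CH:9]=[CH:1][CH2:2][C@@H:7](Cc2cccnc2)[O:4]1`. The step drawn here, read from left to right, is a hetero-Diels-Alder reaction of a diene with a heterodienophile.

Start with the left side. One molecule is a chain of four carbons, C2, C1, C9 and C8, with double bonds at C2-C1 and C9-C8 and a methylthio group on C8. Its partner is an aldehyde, with C7 double-bonded to O4, and C7 carries a methylene group linked to a pyridine ring. Now read across to the right side. Two bonds form, C2-C7 and C8-O4, so a ring closes with O4 between C7 and C8. Then C1-C9 rises to a double bond. C2-C1, C9-C8 and C7-O4 each drop to a single bond. The shape of the saddle point is endo.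

The saddle point and the minima on both sides were optimised at B3LYP-D3(BJ)/def2-SVP. Every other level in this account is a single point on those same geometries. When I read a barrier in a paper, I want to know what level stands behind it. How high is this barrier at the level of the geometries? How far does the number differ at the other levels? Unless something else is named, barriers are counted from the separated molecules and given in electronic energy, in the gas phase, at B3LYP-D3(BJ)/def2-SVP.

Take the shifts first. Start by keeping the functional of the geometries and changing only the basis set. Going from B3LYP-D3(BJ)/def2-SVP to B3LYP-D3(BJ)/6-31G(d)//B3LYP-D3(BJ)/def2-SVP, in electronic energy in the gas phase, moves the barrier, counted from the separated molecules, by 0.4 kcal/mol: the two values count as about the same. Now try the other basis set with that functional. Going from B3LYP-D3(BJ)/def2-SVP to B3LYP-D3(BJ)/def2-TZVP//B3LYP-D3(BJ)/def2-SVP, in electronic energy in the gas phase, raises the barrier, counted from the separated molecules, by 4.6 kcal/mol. Next comes a change of functional, with the basis set of the first single point. Going from B3LYP-D3(BJ)/def2-SVP to M06-2X/6-31G(d)//B3LYP-D3(BJ)/def2-SVP, in electronic energy in the gas phase, raises the barrier, counted from the separated molecules, by 3.9 kcal/mol. The same functional then goes with the basis set of the second single point. Going from B3LYP-D3(BJ)/def2-SVP to M06-2X/def2-TZVP//B3LYP-D3(BJ)/def2-SVP, in electronic energy in the gas phase, raises the barrier, counted from the separated molecules, by 7.6 kcal/mol. One functional remains, and it uses that same basis set. Going from B3LYP-D3(BJ)/def2-SVP to ωB97X-D/def2-TZVP//B3LYP-D3(BJ)/def2-SVP, in electronic energy in the gas phase, raises the barrier, counted from the separated molecules, by 7.8 kcal/mol.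

Now for the barriers themselves, in the same order. In the calculation, the step as optimised has a 9.9 kcal/mol barrier in electronic energy above the separated molecules at B3LYP-D3(BJ)/def2-SVP in the gas phase. The first single point has a 9.5 kcal/mol barrier in electronic energy above the separated molecules at B3LYP-D3(BJ)/6-31G(d)//B3LYP-D3(BJ)/def2-SVP in the gas phase, and the second has a 14.5 kcal/mol barrier in electronic energy above the separated molecules at B3LYP-D3(BJ)/def2-TZVP//B3LYP-D3(BJ)/def2-SVP in the gas phase. The third single point has a 13.8 kcal/mol barrier in electronic energy above the separated molecules at M06-2X/6-31G(d)//B3LYP-D3(BJ)/def2-SVP in the gas phase, and the fourth has a 17.5 kcal/mol barrier in electronic energy above the separated molecules at M06-2X/def2-TZVP//B3LYP-D3(BJ)/def2-SVP in the gas phase. The fifth has a 17.7 kcal/mol barrier in electronic energy above the separated molecules at ωB97X-D/def2-TZVP//B3LYP-D3(BJ)/def2-SVP in the gas phase.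

What about the two ends of the step? Again the order stays the same. The step as optimised has a -28.4 kcal/mol reaction energy in electronic energy between the separate, relaxed molecules of the two sides at B3LYP-D3(BJ)/def2-SVP in the gas phase. The first single point has a -28.8 kcal/mol reaction energy in electronic energy between the separate, relaxed molecules of the two sides at B3LYP-D3(BJ)/6-31G(d)//B3LYP-D3(BJ)/def2-SVP in the gas phase, and the second has a -20.7 kcal/mol reaction energy in electronic energy between the separate, relaxed molecules of the two sides at B3LYP-D3(BJ)/def2-TZVP//B3LYP-D3(BJ)/def2-SVP in the gas phase. The third single point has a -35.4 kcal/mol reaction energy in electronic energy between the separate, relaxed molecules of the two sides at M06-2X/6-31G(d)//B3LYP-D3(BJ)/def2-SVP in the gas phase, and the fourth has a -28.8 kcal/mol reaction energy in electronic energy between the separate, relaxed molecules of the two sides at M06-2X/def2-TZVP//B3LYP-D3(BJ)/def2-SVP in the gas phase. The fifth has a -27.1 kcal/mol reaction energy in electronic energy between the separate, relaxed molecules of the two sides at ωB97X-D/def2-TZVP//B3LYP-D3(BJ)/def2-SVP in the gas phase.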